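Two bonds have to break in `C[c:6]1[n:4][n:1][n:3](-c2cccc(C3CC3)c2)[n:5]1>>C[C:6]#[N+:5][N-:3]c1cccc(C2CC2)c1.[N:4]#[N:1]`: C6-N4 and N3-N1. No bond forms between atoms that start apart, and that makes this a step of pure bond cleavage, with the bookkeeping confined to one ring.

Start with the reactant, `C[c:6]1[n:4][n:1][n:3](-c2cccc(C3CC3)c2)[n:5]1`. It is a tetrazole: a five-membered ring of four nitrogens and one carbon. Going round the ring, C6 is bonded to N4, N4 to N1, N1 to N3, N3 to N5, and N5 back to C6. C6 carries the methyl group. N3 carries the aryl group, a phenyl ring with a cyclopropyl group meta to the point of attachment. No formal charge is drawn anywhere on this structure.

Now cut the ring at the two named bonds. The five ring atoms split into a two-atom unit and a three-atom chain. The unit is N1 and N4, which stay bonded to each other and to nothing else: that is dinitrogen, `[N:4]#[N:1]`, and N1-N4 is drawn there as a triple bond. The chain is C6, N5 and N3, with the methyl group still on C6 and the aryl group still on N3: that is the nitrile imine `C[C:6]#[N+:5][N-:3]c1cccc(C2CC2)c1`. In it C6-N5 is drawn as a triple bond, N5 bears a formal positive charge and N3 a formal negative one. N5 keeps both of its ring neighbours, whereas C6 and N3 each part with one. The methyl group, the aryl group and its cyclopropyl group carry no changing bond, so they simply ride along.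

The step runs from the tetrazole to both products over a single saddle point. How high is it?

Energies are electronic, at B3LYP-D3(BJ)/def2-SVP; the barrier is counted from the minimum at the reactant end of the path; each number in a solvent rests on single points at the gas-phase geometries and is set against the gas phase; 0.5 kcal/mol or less counts as about the same.

For this ring opening the calculation finds a barrier of 39.7 kcal/mol in the gas phase.

For acetonitrile, the conductor-like model raises the barrier by 0.8 kcal/mol; SMD raises it by 1.5 kcal/mol.

For toluene, the conductor-like model raises the barrier by 0.5 kcal/mol; SMD raises it by 1.3 kcal/mol: the first counts as about the same as in the gas phase.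

Between the two solvents in the conductor-like model the barrier differs by 0.3 kcal/mol, which counts as about the same.

The charges are IAO charges.

The labelled atoms are the five ring atoms of the tetrazole as drawn, C6, N4, N1, N3 and N5; at them C6-N4 and N3-N1 break, and C6-N5 and N1-N4 are the bonds drawn triple in the products.

Signs aside, the labelled atoms bear 0.49 e less charge at the transition state than at the reactant end of the path.

Take 100 steps computed alike whose labelled atoms bear over 0.10 e less charge, signs aside, at the transition state: acetonitrile in the conductor-like model lowers the barrier in 31 of them, leaves it about the same in 35 and raises it in 34; this step is among the 34 with the higher barrier; in SMD acetonitrile raises this step's barrier.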